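The question is how far along its path the saddle point of the step `O=[S:3]1(=O)[CH2:5][CH:9]=[CH:7][CH:10]=[C:4](c2ccco2)[CH2:1]1>>O=[S:3]=O.c1coc([C:4](/[CH:10]=[CH:7]\[CH:9]=[CH2:5])=[CH2:1])c1` lies, how that goes with the reaction energy, and whether this step stands with its class.

Two bonds have to be broken, C5-S3 and C1-S3, and no bond has to be made between atoms that start out unbonded. Each of the two joins the sulfur atom S3 to a methylene carbon of the same ring. The reactant `O=[S:3]1(=O)[CH2:5][CH:9]=[CH:7][CH:10]=[C:4](c2ccco2)[CH2:1]1` is a seven-membered ring made up of S3, C5, C9, C7, C10, C4 and C1; S3 carries two oxo oxygens, and the ring has its two carbon-carbon double bonds at C9-C7 and C10-C4. The products are sulfur dioxide, `O=S=O`, and the open-chain triene `C=C/C=C\C(=C)c1ccco1`. As drawn, from left to right, this step is a cheletropic loss of sulfur dioxide from a 2,7-dihydrothiepine 1,1-dioxide to a hexa-1,3,5-triene whose middle double bond is cis along the chain.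

S3 is bonded to two carbons and two oxygens in the reactant, and to the two oxygens alone in the product. With C5-S3 and C1-S3 broken, the six carbons C5, C9, C7, C10, C4 and C1 remain one unbroken chain, and C5 and C1 become its two ends. The double bonds of that chain are redrawn in the same step: C5-C9 rises to a double bond, C7-C10 rises to a double bond and C4-C1 rises to a double bond, while C9-C7 drops to a single bond and C10-C4 drops to a single bond. The ring of the reactant holds two carbon-carbon double bonds, and the chain of the product holds three.

The two ends of the breaking unit differ as drawn. C1 and C5 each carry two hydrogens and no further group. The neighbour of C1 is C4, and C4 carries the furyl group, joined through the furan carbon next to the furan oxygen. The neighbour of C5 is C9, which carries one hydrogen, as do C7 and C10. So the only substituent of the ring carbons stands next to C1, on the side of C1-S3, and the side of C5-S3 has none. In the product the furyl group stands on C4, the inner carbon of the double bond that ends at C1.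

At B3LYP-D3(BJ)/def2-SVP in the gas phase: electronic energies, counted from the minimum at the reactant end of the path; a bond's progress is the share made of its change in Wiberg bond order between the path's two ends. 18.4 kcal/mol is the barrier, +10.8 kcal/mol the reaction energy. The saddle point has C5-S3 at 2.56 Å (bond order 0.18) and C1-S3 at 2.12 Å (bond order 0.44). 59%: so far, on the mean, the two breaking bonds have come at the saddle point; over 106 steps of the class, computed alike, the median is 64%, and the middle eight tenths run from 59% to 67%: this step lies at the lower edge of that span, within a point of its end. These steps split at their median reaction energy, +12.3 kcal/mol: the less uphill half has its saddle points at a median of 63%, the other half at 65%: 2 points apart, the less uphill half the less far along, but step by step the tie is weak (a correlation of +0.47 between reaction energy and progress; under +0.50): in this class the two halves do not part clearly; this step is of the less uphill half. Three classes, computed alike and ordered by their median reaction energies, each with that median and, behind it, the median of how far the bonds have come at its saddle points: 417 steps of the kind a 1,3-dipolar cycloaddition of an azimine to an alkyne: -50.3 kcal/mol, 30%; 79 steps of the kind a gas-phase addition of the O-H bond of a single water or alcohol molecule across a carbonyl oxide: -31.0 kcal/mol, 27%; this step's own class, 106 steps: +12.3 kcal/mol, 64%. A next step of this step's class has 5 points to allow for around the class's median: eight of ten or more of its steps keep within that. Oxidised sulfur needs a larger basis than def2-SVP. On the same geometries the more reliable ωB97M-V/def2-TZVP gives this step a barrier of 35.3 kcal/mol and a reaction energy of +21.1 kcal/mol. At ωB97M-V/def2-TZVP the median reaction energy for this step's class would be about +22 kcal/mol in place of +12.3 kcal/mol.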